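How high is the barrier of the step `CN(C)C(=O)[C:1]([CH:5]=[CH2:9])=[CH2:6].FC[CH:4]=[O:3]>>CN(C)C(=O)[C:1]1=[CH:5][CH2:9][C@@H:4](CF)[O:3][CH2:6]1`, and how does that number depend on the way it is counted?

C1 carries the dimethylamide group and is bonded to C5 and C6. C6 is a methylene end on C1, and C9 is a methylene end on C5. In the aldehyde, C4 carries the fluoromethyl group and one hydrogen, and it is double-bonded to O3. Two bonds form, C9-C4 and C6-O3. C9-C5 drops to a single bond, C1-C6 drops to a single bond, and C4-O3 drops to a single bond, while C5-C1 rises to a double bond. The ring of the product has six atoms: C1, C5, C9, C4, O3 and C6. The step drawn here, read from left to right, is a hetero-Diels-Alder reaction of a diene with a heterodienophile. At the transition state the reacting atoms form a ring of six atoms, and the shape is exo.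

Three questions are open. How high does the saddle point lie? From which starting point is its height taken? How far does the number move when the method changes?

The level is ωB97M-V/def2-TZVP//B3LYP-D3(BJ)/def2-SVP in the gas phase, the energies are given in electronic energy and a barrier is counted from the separated molecules, unless something else is named. The saddle point of this step has a barrier that comes to 20.9 kcal/mol above the separated molecules, in electronic energy at ωB97M-V/def2-TZVP//B3LYP-D3(BJ)/def2-SVP in the gas phase.

The two partners can also be taken together, as the complex at the reactant end of the path, and that minimum is a starting point of its own. The same saddle point then has a barrier that comes to 26.3 kcal/mol above the complex of the two partners, in electronic energy at ωB97M-V/def2-TZVP//B3LYP-D3(BJ)/def2-SVP in the gas phase. How far apart do the two starting points lie on the level of the geometries? Counted from the complex of the two partners the barrier in electronic energy at B3LYP-D3(BJ)/def2-SVP in the gas phase is 8.2 kcal/mol higher than counted from the separated molecules. One caution: in a basis of this size each partner borrows the other's basis functions once the two are close, which lowers the complex and the transition state by a few kcal/mol against the separated molecules (basis-set superposition).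

Now the method changes while the structures stay as they are. With the saddle point and the minima on both sides kept as optimised at B3LYP-D3(BJ)/def2-SVP, the barrier in electronic energy above the separated molecules in the gas phase comes to 13.4 kcal/mol at B3LYP-D3(BJ)/def2-SVP, 15.8 kcal/mol at PBE0-D3(BJ)/def2-TZVP, 20.8 kcal/mol at ωB97X-D/6-311+G(d,p) and 20.9 kcal/mol at ωB97M-V/def2-TZVP. For the first comparison, in electronic energy in the gas phase, the change from B3LYP-D3(BJ)/def2-SVP to PBE0-D3(BJ)/def2-TZVP//B3LYP-D3(BJ)/def2-SVP raises the barrier, counted from the separated molecules, by 2.4 kcal/mol. For the second, in electronic energy in the gas phase, the change from B3LYP-D3(BJ)/def2-SVP to ωB97X-D/6-311+G(d,p)//B3LYP-D3(BJ)/def2-SVP raises the barrier, counted from the separated molecules, by 7.4 kcal/mol.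

Where does the step lead? The path has a reaction energy of -20.0 kcal/mol between the minima at the two ends of the path, in electronic energy at B3LYP-D3(BJ)/def2-SVP in the gas phase. The step has a reaction energy of -21.7 kcal/mol between the minima at the two ends of the path, in electronic energy at ωB97M-V/def2-TZVP//B3LYP-D3(BJ)/def2-SVP in the gas phase.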